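What the forecaster saw first was a six-membered ring holding two nitrogen atoms side by side: `CO[C:2]1=[C:7](C(F)(F)F)[CH2:5][N:8]=[N:3][CH2:6]1>>CO[C:2]([C:7](C(F)(F)F)=[CH2:5])=[CH2:6].[N:8]#[N:3]`. The step drawn here, read from left to right, is a retro-Diels-Alder loss of dinitrogen from a 3,6-dihydropyridazine to a diene.

What can be read from the drawing? The ring runs through C2, C7, C5, N8, N3 and C6, with a double bond between C2 and C7 and another between N3 and N8. The methoxy group stands on C2 and the trifluoromethyl group on C7, while C5 and C6 are methylene carbons. C5-N8 and C6-N3 break. C5-C7 and C2-C6 each rise to a double bond, C7-C2 drops to a single bond, and N3-N8 rises to a triple bond.

How high should the barrier be? The forecaster reasoned that the new triple bond and the escape of a gas molecule would pull the step strongly downhill. It expected a cyclic transition state to keep the barrier beneath what either single bond would cost on its own.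

How long should the two breaking bonds become? The forecaster argued that the methoxy group on C2 could stabilise positive character growing at C6 as C6-N3 stretched, but was probably mistaken, since C2 is the middle carbon of the developing allyl unit, where a donor cannot share that charge by resonance. It expected no such help for C5 from the trifluoromethyl group on C7. The forecaster concluded that C6-N3 should stretch beyond C5-N8, with both bonds still short of full separation.

Where on the path should the transition state lie? The forecaster judged that so strongly exothermic a step should reach it early. The nitrogen-nitrogen bond should then have only partly contracted toward a triple bond.

How does the ring come apart in the calculation? The optimised structure has a single imaginary frequency of 514i cm-1, and the path runs in one stage. In that motion, C5-N8 makes up 44% of the stretching of the two breaking bonds in the imaginary mode, and C6-N3 makes up 56% of the stretching of the two breaking bonds in the imaginary mode.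

Now the lengths. On the trifluoromethyl side of the ring, the path runs from C5-N8 at 1.50 Å at the reactant end of the path to C5-N8 at 1.73 Å at the transition state. The forecast of 2.15 Å for C5-N8 is 0.42 Å longer than the calculated value.

The methoxy side has C6-N3 at 1.51 Å at the reactant end of the path and then C6-N3 at 1.91 Å at the transition state. The forecast of 2.30 Å for C6-N3 is 0.39 Å longer than the calculated value.

Where on the path does the saddle point lie? By bond order is meant the Wiberg bond order in the IAO basis, by charge the IAO charge, at B3LYP-D3(BJ)/def2-SVP. The two breaking bonds show C5-N8 with a bond order of 0.65 at the transition state and C6-N3 with a bond order of 0.55. Around the carbon chain the calculation has C5-C7 with a bond order of 1.23, C2-C6 with a bond order of 1.26 and C7-C2 with a bond order of 1.42. The nitrogen pair carries N3-N8 with a bond order of 2.35. C5-N8 has covered 32% of the way to its product bond order, and C6-N3 has covered 42% of the way to its product bond order. The two breaking bonds have made 37% of their change in bond order on average, and the structure has a synchronicity of 0.87 at the transition state. The blind forecast that the transition state would be early holds: the transition state is early.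

What remains is the energy of the step. Energies are given in electronic energy at ωB97M-V/def2-TZVP//B3LYP-D3(BJ)/def2-SVP in the gas phase, unless something else is named, and a barrier is counted from the reactant at its lowest located minimum. The overall balance comes to a reaction energy of -40.5 kcal/mol in electronic energy between the separate, relaxed molecules of the two sides at ωB97M-V/def2-TZVP//B3LYP-D3(BJ)/def2-SVP in the gas phase.

Does a surrounding medium touch the climb? The calculation adds that going from the gas phase to the SMD (solvation model based on density) continuum model of acetonitrile at B3LYP-D3(BJ)/def2-SVP, in electronic energy, moves the barrier, counted from the reactant at its lowest located minimum, by 0.6 kcal/mol, which counts as about the same. Likewise, going from the gas phase to the SMD (solvation model based on density) continuum model of toluene at B3LYP-D3(BJ)/def2-SVP, in electronic energy, moves the barrier, counted from the reactant at its lowest located minimum, by 0.6 kcal/mol, which counts as about the same.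

How high is the climb across the methods? In the calculation, with the saddle point and the minima on both sides kept as optimised at B3LYP-D3(BJ)/def2-SVP, the barrier in electronic energy above the reactant at its lowest located minimum in the gas phase comes to 10.4 kcal/mol at B3LYP-D3(BJ)/def2-SVP, 12.7 kcal/mol at M06-2X/6-31G(d), 14.0 kcal/mol at PBE0-D3(BJ)/def2-SVP, 15.6 kcal/mol at ωB97X-D/def2-SVP and 12.1 kcal/mol at ωB97M-V/def2-TZVP. The blind forecast of 26.0 kcal/mol for the barrier in electronic energy above the reactant at its lowest located minimum at ωB97M-V/def2-TZVP//B3LYP-D3(BJ)/def2-SVP in the gas phase lies 13.9 kcal/mol over the calculated value.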